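In `C[CH:2]=[C:7]=O.COc1ccccc1[CH:4]=[O:6]>>COc1ccccc1[C@@H:4]1[C@H:2](C)[C:7](=O)[O:6]1` two bonds have to be made, C2-C4 and C7-O6, while C2-C7 drops to a single bond and C4-O6 drops to a single bond; no bond of either molecule breaks outright. The step drawn here, read from left to right, is a [2+2] cycloaddition of a ketene with a carbonyl compound to a beta-lactone.

The ketene `C[CH:2]=[C:7]=O` is methylketene, with a core of three atoms, C2, C7 and an unlabelled oxygen, joined by two consecutive double bonds. C2 bears one hydrogen and a methyl group besides its double bond to C7. C7 bears no hydrogen: its two neighbours are C2 and that oxygen, and the double bond to the oxygen stays in place through the step as drawn. The carbonyl compound `COc1ccccc1[CH:4]=[O:6]` is an aromatic aldehyde. Its carbonyl carbon C4 bears one hydrogen and a benzene ring, and O6 is the carbonyl oxygen, bonded to C4 alone. The benzene ring carries a methoxy group on the carbon next to the one attached to C4, an ortho arrangement, and neither the ring nor the methoxy group has a bond among those that change. The new C2-C4 bond joins the methyl-bearing carbon of the ketene to the aldehyde carbon, and the new C7-O6 bond joins the central ketene carbon to the aldehyde oxygen. The product `COc1ccccc1[C@H:4]1[O:6][C:7](=O)[C@H:2]1C` has a new four-membered ring, running C2, C4, O6, C7 and back to C2, in which C7 bears the former ketene oxygen as a ring carbonyl group. C2 now bears its methyl group and one hydrogen, C4 its aryl group and one hydrogen, and each of these two carbons is drawn with a defined configuration.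

Gas phase, electronic energies, barriers from the separated molecules; the geometries come from B3LYP-D3(BJ)/def2-SVP. At B3LYP/def2-SVP this step's barrier is 22.8 kcal/mol, at B3LYP-D3(BJ)/def2-SVP 16.9 kcal/mol: a move by -5.9 kcal/mol. Over 357 steps of the class, computed alike, that change has a median of -5.8 kcal/mol; its middle eight tenths run from -7.6 kcal/mol to -4.4 kcal/mol: this step lies inside that span. In eight of ten or more of these steps the class's median, added to the barrier at B3LYP/def2-SVP, gave the barrier at B3LYP-D3(BJ)/def2-SVP to within 1.8 kcal/mol: on a next step of the class computed alike allow for that much. On this step itself 22.8 kcal/mol with the median added gives 17.0 kcal/mol, 0.1 kcal/mol from the 16.9 kcal/mol at B3LYP-D3(BJ)/def2-SVP: within that allowance.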